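Student: When somebody quotes the barrier of this rearrangement, which number do they mean?

Tutor: Let us look at the molecule before any number. In `FC(F)(F)O[CH2:6][C:9]([CH:2]=[N+:7]=[N-:4])=[O:8]` the carbonyl carbon C9 carries O8 and sits between two carbons. One is C2, which holds a hydrogen and the diazo group through N7, with N4 at the end. The other is the methylene carbon C6, which bears a trifluoromethoxy group. On the way to `FC(F)(F)O[CH2:6][CH:2]=[C:9]=[O:8]` and `[N:4]#[N:7]`, C2-N7 breaks, C6-C9 breaks and C6-C2 forms, all in the same step.

From the structures alone, the forecaster reasoned that nitrogen loss and migration are coupled and that no free carbene is passed. It thought that the bond from carbon to nitrogen is strengthened by delocalisation into the carbonyl group, so that departure should have its price, but the premise is mistaken: this delocalisation stabilises the molecule as a whole while lowering that bond's double-bond character. The forecaster argued that the trifluoromethoxy group pulls electrons away and should make C6 a poorer migrating group than a plain alkyl. The barrier was therefore expected to lie somewhat above that of a simple alkyl case. For the reaction energy, the forecaster thought that the stability of the released dinitrogen would decide, and it expected a step that gives off much energy.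

Now a convention: unless something else is named, an energy here is an electronic energy at ωB97M-V/def2-TZVP on geometries from B3LYP-D3(BJ)/def2-SVP in the gas phase, and a barrier is counted from the reactant at its lowest located minimum. For the saddle point the calculation finds a 40.5 kcal/mol barrier in electronic energy above the reactant at its lowest located minimum at ωB97M-V/def2-TZVP//B3LYP-D3(BJ)/def2-SVP in the gas phase. On the height of the climb, the blind forecast of 30.0 kcal/mol for the barrier in electronic energy above the reactant at its lowest located minimum at ωB97M-V/def2-TZVP//B3LYP-D3(BJ)/def2-SVP in the gas phase came out 10.5 kcal/mol too low. The blind forecast of -33.0 kcal/mol for the reaction energy in electronic energy between the separate, relaxed molecules of the two sides at ωB97M-V/def2-TZVP//B3LYP-D3(BJ)/def2-SVP in the gas phase came out 1.6 kcal/mol too high, which counts as a hit.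

That electronic number is one of several. Adding the vibrations step by step, going from electronic energy to electronic energy with zero-point energy at B3LYP-D3(BJ)/def2-SVP in the gas phase lowers the barrier, counted from the reactant at its lowest located minimum, by 3.6 kcal/mol. Next, going from electronic energy to enthalpy at B3LYP-D3(BJ)/def2-SVP in the gas phase lowers the barrier, counted from the reactant at its lowest located minimum, by 3.0 kcal/mol. With the harmonic entropy included, going from electronic energy to free energy (harmonic, 1 atm) at B3LYP-D3(BJ)/def2-SVP in the gas phase lowers the barrier, counted from the reactant at its lowest located minimum, by 4.7 kcal/mol.

Soft vibrations can be handled differently. In the treatment after Grimme, each vibration's entropy lies between that of a harmonic oscillator and that of a free rotor, closer to the rotor the softer the vibration, while zero-point energy and enthalpy stay harmonic. Handled this way, going from electronic energy to free energy (low modes after Grimme, 1 atm) at B3LYP-D3(BJ)/def2-SVP in the gas phase lowers the barrier, counted from the reactant at its lowest located minimum, by 4.4 kcal/mol. Changing the standard state as well leads to a 36.1 kcal/mol barrier in free energy (low modes after Grimme, 1 M) above the reactant at its lowest located minimum at ωB97M-V/def2-TZVP//B3LYP-D3(BJ)/def2-SVP in the gas phase.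

There remains the starting point of the count. Taken from the end of the path itself, the computed climb is a 40.5 kcal/mol barrier in electronic energy above the minimum at the reactant end of the path at ωB97M-V/def2-TZVP//B3LYP-D3(BJ)/def2-SVP in the gas phase.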